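`CCOc1cn[c:8]([O:9]/[CH:2]=[N:5]/C)nc1`

What does replacing the ethoxy group on the pyrimidine ring with a methyl group do to the barrier of the shift of that ring from O9 to N5, and to the transition state of the shift?

In the ethoxy member `CCOc1cn[c:8]([O:9]/[CH:2]=[N:5]/C)nc1`, the ring carbon C8 stands between the two ring nitrogens and carries O9. O9 is bonded to C2, C2 is joined by a double bond to N5, and N5 carries a methyl group. The reaction as drawn is `CCOc1cn[c:8]([O:9]/[CH:2]=[N:5]/C)nc1>>CCOc1cn[c:8]([N:5](C)[CH:2]=[O:9])nc1`. C8-N5 forms and C8-O9 breaks in the same step, while O9-C2 rises to a double bond and C2-N5 drops to a single bond.

The one change lies at the ring carbon opposite C8, which bears the ethoxy group here and a methyl group in `C/N=C/Oc1ncc(C)cn1`. The changed group stands on no reacting atom and next to none.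

From the structures the forecaster reasoned that the attack of N5 on C8 would be the critical event. It reasoned that the ring nitrogens and the position opposite C8 would take up the negative charge of that attack. The forecaster expected a methyl group there to slow the attack slightly through mild donation. It expected the oxygen of an ethoxy group to push lone-pair density onto C8, and it reasoned that this donation should outweigh the group's inductive pull. The forecaster concluded that the ethoxy member should have the higher barrier and the methyl member the lower one. It reasoned that the group's distance from the reacting atoms should limit that difference.

Energies are given in electronic energy at ωB97M-V/def2-TZVP//B3LYP-D3(BJ)/def2-SVP in the gas phase and a barrier is counted from the reactant at its lowest located minimum, unless something else is named. On the order of the two members, the blind forecast that the methyl member would have the lower barrier holds: the barrier in electronic energy above the reactant at its lowest located minimum at ωB97M-V/def2-TZVP//B3LYP-D3(BJ)/def2-SVP in the gas phase for the methyl member, 36.8 kcal/mol, is lower than that for the ethoxy member, 39.2 kcal/mol. For the size of the difference, the blind forecast of 1.2 kcal/mol for the gap by which the methyl member would lie below the other, both barriers taken in electronic energy above the reactant at its lowest located minimum at ωB97M-V/def2-TZVP//B3LYP-D3(BJ)/def2-SVP in the gas phase, came out 1.2 kcal/mol too small, which counts as a hit. The barrier in electronic energy above the reactant at its lowest located minimum at ωB97M-V/def2-TZVP//B3LYP-D3(BJ)/def2-SVP in the gas phase of the ethoxy member lies 2.4 kcal/mol above that of the methyl member.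

What do the two transition states look like? The changed group stands opposite C8, and the bonds to ask about are C8-N5 and C8-O9. Bond orders are Wiberg bond orders in the IAO basis, at B3LYP-D3(BJ)/def2-SVP. For these two bonds and the evenness of their change, the two members are about the same in the mean share of their change in bond order that the two forming and breaking bonds have made, the share of its change in bond order that C8-N5 has made, the share of its change in bond order that C8-O9 has made and the synchronicity, all at the transition state. As to the position along the path, the transition state is central in both members.

The step ends in `CCOc1cnc(N(C)C=O)nc1` for the ethoxy member and in `Cc1cnc(N(C)C=O)nc1` for the methyl member. Setting these ends side by side, the reaction energy in electronic energy between the reactant and the product, each at its lowest located minimum at ωB97M-V/def2-TZVP//B3LYP-D3(BJ)/def2-SVP in the gas phase for the methyl member, -23.7 kcal/mol, and that for the ethoxy member, -23.1 kcal/mol, are about the same. For the level of the geometries, the barrier in electronic energy above the reactant at its lowest located minimum at B3LYP-D3(BJ)/def2-SVP in the gas phase for the methyl member, 35.3 kcal/mol, is lower than that for the ethoxy member, 37.6 kcal/mol.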